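Begin at the reactant end, with nothing yet changed, and take nothing on trust: the reaction as drawn is `CC(C)Oc1ccc[c:9]([O:6][C:8](C)=[S:5])c1>>CC(C)Oc1ccc[c:9]([S:5][C:8](C)=[O:6])c1`. Read the left side atom by atom. C9 is a carbon of the benzene ring, and it carries O6. O6 is joined to C8. C8 bears a methyl group and a double bond to S5. Elsewhere on the ring, meta to C9, stands an isopropoxy group, drawn alike on both sides. Now the right side. C9 carries S5, S5 is joined to C8, and C8 holds its methyl group and a double bond to O6. Neither side bears a formal charge.

The step drawn here, read from left to right, is a 1,3 shift of an aryl group from oxygen to sulfur in O-aryl thiono compounds.

Count what the drawing demands. One bond forms, C9-S5. One bond breaks, C9-O6. In the same step, C8-S5 drops to a single bond and O6-C8 rises to a double bond. C8 has S5 and O6 as neighbours on both sides, so the change of partner falls on C9. Nothing else on the ring is drawn differently. Trust the drawing only as far as it goes: it shows the two ends and says nothing of the path between them.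

A sceptic wants the terms of every figure fixed in advance. Energies are given in electronic energy at B3LYP-D3(BJ)/def2-SVP in the gas phase and a barrier is counted from the minimum at the reactant end of the path, unless something else is named. Likewise, bond orders are Wiberg bond orders in the IAO basis and charges are IAO charges.

The atom to watch is C9, which trades one partner for another. Where do S5 and O6 stand from C9 on the way up? The point at 27% of the stretch of the path in which the bonds change has an electronic energy at B3LYP-D3(BJ)/def2-SVP in the gas phase of 33.4 kcal/mol above the minimum at the reactant end of the path, with 2.44 Å for C9-S5 (bond order 0.22), 1.66 Å for C9-O6 (0.73).

Stay with C9 and its two partners, S5 and O6. Where does the transition state lie? The transition state lies at 49% of the stretch of the path in which the bonds change. How high does the path go? The calculation gives a 42.1 kcal/mol barrier in electronic energy above the minimum at the reactant end of the path at B3LYP-D3(BJ)/def2-SVP in the gas phase. Beside it stands a 44.0 kcal/mol barrier in electronic energy above the minimum at the reactant end of the path at ωB97M-V/def2-TZVP//B3LYP-D3(BJ)/def2-SVP in the gas phase.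

Is this transition state early or late? Early or late is judged here by the bond orders: on average the two forming and breaking bonds have come 54% of their way at the transition state (early under 40%, late over 60%), which makes it central; the place on the way, in per cent of the stretch, is a second measure. Along the path the bonds change in one stage.

How much of C9-O6 remains at the close of the stretch, and what has become of C9-S5? The point at 100% of the stretch of the path in which the bonds change has an electronic energy at B3LYP-D3(BJ)/def2-SVP in the gas phase of 12.3 kcal/mol above the minimum at the reactant end of the path, with 1.97 Å for C9-S5 (bond order 0.95), 2.31 Å for C9-O6 (0.03). At 100% of that stretch the path is not yet at its end: the energy there lies 24.4 kcal/mol above the minimum at the product end of the path. For the step as drawn, the calculation finds a reaction energy that comes to -12.1 kcal/mol in electronic energy between the minima at the two ends of the path at B3LYP-D3(BJ)/def2-SVP in the gas phase.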